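`[CH2:3]=[CH2:9].Fc1c(F)c(F)c([C:8](=[O:2])[O:6][OH:10])c(F)c1F>>[CH2:3]1[CH2:9][O:10]1.Fc1c(F)c(F)c([C:8]([OH:2])=[O:6])c(F)c1F`

`[CH2:3]=[CH2:9].COc1ccc([C:8](=[O:2])[O:6][OH:10])cc1>>[CH2:3]1[CH2:9][O:10]1.COc1ccc([C:8]([OH:2])=[O:6])cc1`

The two reactions shown share their class: either one, taken from left to right as drawn, is an epoxidation of an alkene by a peracid (the Prilezhaev reaction).

One thing separates the two reactions: the aryl ring on C8, which is pentafluorophenyl in the pentafluorophenyl member and 4-methoxyphenyl in the 4-methoxyphenyl member. The left-hand side of each holds two molecules: ethene, with its double bond between C3 and C9, and a peracid, whose chain runs from C8, double-bonded to O2, through O6 to O10 and on to H10. The right-hand side holds oxirane, a three-membered ring of C3, C9 and O10, and a carboxylic acid.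

Both members make the same bond changes. New on the right-hand side are C3-O10, C9-O10 and H10-O2. Gone are O10-O6 and O10-H10. C3-C9 drops to a single bond, C8-O2 drops to a single bond, and O6-C8 rises to a double bond.

The changed group sits directly on C8 on both sides: on the peracid at the left, on the carboxylic acid at the right. C8 is thus an atom whose bonds change, and O2 and O6 are bonded to it. O10 lies further off, with C8 and O6 between it and the ring. In the pentafluorophenyl member, every ring carbon apart from the one on C8 bears a fluorine. In the 4-methoxyphenyl member, the methoxy group stands on the ring carbon opposite that one.

What is compared throughout is the electronic reaction energy at B3LYP-D3(BJ)/def2-SVP; a difference of 1.0 kcal/mol or less is too close to call; above that, the lower reaction energy is the more negative or less positive one; either member's reaction energy is a difference between the separate, relaxed molecules of the two sides: right-hand side less left-hand side; the structures of reactants and products were optimised once, in the gas phase, and both media use them. In the gas phase, -47.8 kcal/mol is computed as the reaction energy of the pentafluorophenyl member, -46.5 kcal/mol as that of the 4-methoxyphenyl member; the difference comes to 1.3 kcal/mol, and the lower value belongs to the pentafluorophenyl member. In a conductor-like polarizable continuum model of toluene the pentafluorophenyl member shows a reaction energy of -49.6 kcal/mol, the 4-methoxyphenyl member one of -48.2 kcal/mol: the pentafluorophenyl member is lower in reaction energy by 1.4 kcal/mol. The difference, the 4-methoxyphenyl member's reaction energy less the pentafluorophenyl member's, is itself a reaction energy: that of a formal exchange, the 4-methoxyphenyl member's reaction run forwards and the pentafluorophenyl member's run backwards. The shifts from the gas phase to the conductor-like model of toluene are -1.8 kcal/mol (the pentafluorophenyl member) and -1.7 kcal/mol (the 4-methoxyphenyl member); the difference was +1.3 kcal/mol and becomes +1.4 kcal/mol: a change of 0.1 kcal/mol. The count for this class covers 570 pairs built from 412 reactions: the median shift of a reaction energy is 1.5 kcal/mol in size, the median change of a difference 0.2 kcal/mol; eight in ten differences change by 0.5 kcal/mol or less; for the 314 pairs that can be ranked in the gas phase, the ranking in the conductor-like model of toluene is the same in 302, reversed in none and too close to call in 12; this pair is part of that count. If a further pair from the class is to be judged, the difference in the conductor-like model of toluene can be put equal to the one in the gas phase, a rule that is off by 0.5 kcal/mol or less eight times out of ten; the lower member stays the lower in 302 of 314 pairs that can be ranked; single reaction energies are shifted at least twice as much, 1.5 kcal/mol against 0.2 kcal/mol in the median; the accuracy of the continuum model is not what these counts test. In this pair the difference changes by 0.1 kcal/mol, within the rule's 0.5 kcal/mol; and the pentafluorophenyl member keeps the lower reaction energy from the gas phase to the conductor-like model of toluene.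

How often such an estimate holds was counted on some computed cases of the class; for further cases it may hold less often.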